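Notes to self on `[H]/[C-:2]=[O+:9]\[H].C/[C:8](=[N:5]/[H])[OH:7]>>[CH2:2]([OH:7])[OH:9].C[C:8]#[N:5]`. Start with what the drawings show. In `[H]/[C-:2]=[O+:9]\[H]` the carbon C2 carries one hydrogen and a formal negative charge, and its neighbour O9 carries one hydrogen and a formal positive charge; C2 has only these two neighbours. In `C/[C:8](=[N:5]/[H])[OH:7]` the carbon C8 holds three groups: a methyl group, the hydroxyl oxygen O7, and the doubly bonded nitrogen N5, which bears H5. On the product side, `[CH2:2]([OH:7])[OH:9]` has C2 with two hydroxyl groups and two hydrogens, and `C[C:8]#[N:5]` keeps the methyl group on C8 with a triple bond to N5.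

Bookkeeping from the drawings: C2-H5 forms and C2-O7 forms, both on the same carbon. H5-N5 breaks and O7-C8 breaks. C2-O9 drops to a single bond. So the second molecule hands over a hydrogen and a hydroxyl group to C2, and what remains of it is the nitrile. At the saddle point the reacting atoms C2, H5, N5, C8 and O7 form a ring of five atoms. The saddle point and the minima on both sides were optimised at B3LYP-D3(BJ)/def2-SVP; every other level is a single point on those geometries.

Questions to keep open. How high is the barrier at the level of the geometries? What do the other three levels give for it? Which way does each of them move the number, and by how much?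

Convention, said once: what follows is electronic energy at B3LYP-D3(BJ)/def2-SVP in the gas phase wherever nothing else is named, with each barrier counted from the separated molecules.

For the barriers, with the saddle point and the minima on both sides kept as optimised at B3LYP-D3(BJ)/def2-SVP, the barrier in electronic energy above the separated molecules in the gas phase comes to 10.9 kcal/mol at B3LYP/def2-SVP, 13.8 kcal/mol at M06-2X/def2-TZVP, 14.3 kcal/mol at ωB97M-V/def2-TZVP and 7.9 kcal/mol at B3LYP-D3(BJ)/def2-SVP.

Reaction energies next, same order of levels. The level of the geometries gives a reaction energy of -62.6 kcal/mol in electronic energy between the separate, relaxed molecules of the two sides at B3LYP-D3(BJ)/def2-SVP in the gas phase. For the second level, the calculation gives a reaction energy of -63.3 kcal/mol in electronic energy between the separate, relaxed molecules of the two sides at B3LYP/def2-SVP//B3LYP-D3(BJ)/def2-SVP in the gas phase. Next functional: the calculation gives a reaction energy of -66.3 kcal/mol in electronic energy between the separate, relaxed molecules of the two sides at M06-2X/def2-TZVP//B3LYP-D3(BJ)/def2-SVP in the gas phase. The fourth value is a reaction energy of -62.8 kcal/mol in electronic energy between the separate, relaxed molecules of the two sides at ωB97M-V/def2-TZVP//B3LYP-D3(BJ)/def2-SVP in the gas phase.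

Now the shifts of the barrier against the level of the geometries. According to the calculation, going from B3LYP-D3(BJ)/def2-SVP to B3LYP/def2-SVP//B3LYP-D3(BJ)/def2-SVP, in electronic energy in the gas phase, raises the barrier, counted from the separated molecules, by 3.0 kcal/mol. For the next functional, going from B3LYP-D3(BJ)/def2-SVP to M06-2X/def2-TZVP//B3LYP-D3(BJ)/def2-SVP, in electronic energy in the gas phase, raises the barrier, counted from the separated molecules, by 5.9 kcal/mol. And for the remaining one, going from B3LYP-D3(BJ)/def2-SVP to ωB97M-V/def2-TZVP//B3LYP-D3(BJ)/def2-SVP, in electronic energy in the gas phase, raises the barrier, counted from the separated molecules, by 6.4 kcal/mol.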